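What could the forecaster see, and what not? It saw the structures, the list of bonds that change, the method and the medium. It saw no number. I put myself in the same place and start from the drawing.

The reactant is `N[CH2:3][C@H:2](N)[CH:5]=O`. C2 carries an amino group and the aldehyde carbon C5. C3 sits next to C2 and carries the other amino group and H3. The products are `N/[CH:3]=[CH:2]\N` and `O=[CH2:5]`. I read off what has to happen. C3-H3 breaks. C5-H3 forms. C2-C5 breaks. C2-C3 rises to a double bond. The reacting atoms are C3, C2, C5 and H3, so the ring at the saddle point has four members. I commit to that and move on.

Now the forecaster's line of thought. The forecaster reasoned that a hydrogen crossing a ring of four atoms is orbitally awkward. It reasoned that the hydrogen has to bridge two carbons held apart by a third. The cost of such a step should therefore be very high. The forecaster thought the two amino groups would ease it somewhat by pushing their lone pairs toward the developing double bond. It reasoned that H3 would leave like a hydride, and that the amino group would steady the positive charge expected on C3. The forecaster held that the carbonyl group would make C5 a good acceptor for the migrating hydrogen. Even with this help it expected the barrier to stay very high.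

On the geometry, the forecaster argued that a hydrogen in a four-membered ring should sit close to midway between its two carbons. It expected the breaking and the forming bond to hydrogen to be almost equal in length. On balance it guessed a central transition state.

Now the calculation. Geometry comes before energy. I start with the hydrogen. At the start the calculation gives C3-H3 at 1.10 Å at the reactant end of the path. At the saddle point it gives lengths of 1.28 Å for C5-H3 and 1.71 Å for C3-H3 and 1.61 Å for C2-C5 at the transition state. The hydrogen has two partners there, and C3-H3 at the transition state, 1.71 Å, is longer than C5-H3, 1.28 Å.

How far has each bond come? One convention is needed: the charges are IAO charges and the bond orders are of Wiberg's kind, in the IAO basis. For the bond that releases the hydrogen, C3-H3 has covered 75% of the way to its product bond order at the transition state. For the bond that receives it, C5-H3 has covered 68% of the way to its product bond order. Next the carbon skeleton: C2-C5 has covered 15% of the way to its product bond order. As for the sequence, along the path C2-C5 lags behind C3-H3, and along the path C3-H3 and C5-H3 change together. Over the whole set, the three forming and breaking bonds have made 53% of their change in bond order on average at the transition state. Also, the path runs in one stage.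

What about the hydride picture? I look at the charges. The calculation puts 0.12 e on H3 at the reactant end of the path and 0.01 e on H3 at the transition state. On the carbon it leaves, I find -0.12 e on C3 at the reactant end of the path and 0.06 e on C3 at the transition state.

Now I need the energy. The convention: what follows is electronic energy at B3LYP-D3(BJ)/def2-SVP in the gas phase wherever nothing else is named, with each barrier counted from the minimum at the reactant end of the path. With the other functionals included, the same saddle point gives a barrier in electronic energy above the minimum at the reactant end of the path in the gas phase of 56.6 kcal/mol at M06-2X/def2-TZVP, 56.1 kcal/mol at ωB97M-V/def2-TZVP and 50.6 kcal/mol at B3LYP-D3(BJ)/def2-SVP. The calculation also gives a reaction energy of 18.1 kcal/mol in electronic energy between the minima at the two ends of the path at B3LYP-D3(BJ)/def2-SVP in the gas phase.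

Now the verdicts, one at a time. On the height: the blind forecast of 70.0 kcal/mol for the barrier in electronic energy above the minimum at the reactant end of the path at B3LYP-D3(BJ)/def2-SVP in the gas phase came out 19.4 kcal/mol too high. On the bond that forms: the blind forecast of 1.38 Å for C5-H3 at the transition state came out 0.10 Å too long, which counts as a hit. On the bond that breaks: the forecast of 1.40 Å for C3-H3 came out 0.31 Å too short. On the look of the saddle point: the blind forecast that the transition state would be central holds: the transition state is central.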